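What can be read from the drawings alone? The azide `CC(C)(C)[N:8]=[N+:5]=[N-:9]` bears a tert-butyl group on N8, while N9 at the other end bears nothing. The cyclopropene `C[C:2]1=[CH:4]C1` is a ring of three carbons in which C2 bears a methyl group and C4 bears a hydrogen. Neither partner is symmetrical, so there are two ways to join them.

Which bonds does each way need? On the methyl-bearing carbon at terminal nitrogen path, the new bonds are N8-C4 and N9-C2, giving `CC(C)(C)[N:8]1[N:5]=[N:9][C@:2]2(C)C[C@H:4]12`. On the methyl-bearing carbon at substituted nitrogen path, the new bonds are N8-C2 and N9-C4, giving `CC(C)(C)N1N=N[C@@H]2C[C@@]21C`. In both, the reacting atoms form a ring of five atoms at the transition state.

What would one say before any number is known? The forecaster reasoned that the methyl group should push electron density toward the hydrogen-bearing carbon. It reasoned that the terminal nitrogen should be the electrophilic end of the azide, and that this pairing should speak for the substituted-nitrogen path. The forecaster judged that this polarity effect would be weak for two alkyl-substituted partners. The forecaster argued that the same path would bring the tert-butyl group against the methyl group across a forming bond. It expected the other arrangement to set the tert-butyl group beside a hydrogen and the methyl group beside the bare nitrogen. The forecaster expected that the spatial demand would outweigh the polarity, and that the terminal-nitrogen path would have the lower barrier.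

A convention has to be fixed before any energy is quoted: what follows is electronic energy at ωB97M-V/def2-TZVP on geometries from B3LYP-D3(BJ)/def2-SVP in the gas phase wherever nothing else is named, with each barrier counted from the separated molecules. On the two barriers, the blind forecast that the methyl-bearing carbon at terminal nitrogen path would have the lower barrier does not hold: the barrier in electronic energy above the separated molecules at ωB97M-V/def2-TZVP//B3LYP-D3(BJ)/def2-SVP in the gas phase on the methyl-bearing carbon at terminal nitrogen path, 15.3 kcal/mol, and that on the methyl-bearing carbon at substituted nitrogen path, 15.8 kcal/mol, are about the same.

How wide is the gap? By the calculation, the barrier in electronic energy above the separated molecules at ωB97M-V/def2-TZVP//B3LYP-D3(BJ)/def2-SVP in the gas phase of the methyl-bearing carbon at substituted nitrogen path and that of the methyl-bearing carbon at terminal nitrogen path lie 0.5 kcal/mol apart, which counts as about the same.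

Where on the way do the saddle points lie? The terms need defining: bond orders are Wiberg bond orders in the IAO basis and charges are IAO charges, at B3LYP-D3(BJ)/def2-SVP. For the position, the transition state is early in both paths. How far have the new bonds come? In the optimised saddle point, N8-C4 stands at 26% of its change in bond order at the transition state of the methyl-bearing carbon at terminal nitrogen path, and N9-C2 stands at 26% of its change in bond order. Accordingly, at the transition state of the methyl-bearing carbon at terminal nitrogen path, N8-C4 and N9-C2 are about equally far along. Turning to the other member, N8-C2 stands at 25% of its change in bond order at the transition state of the methyl-bearing carbon at substituted nitrogen path, and N9-C4 stands at 29% of its change in bond order.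

Does the unsubstituted nitrogen carry a different charge in the two arrangements? Computed side by side, the charge on N9 at the transition state of the methyl-bearing carbon at terminal nitrogen path, -0.18 e, and that at the transition state of the methyl-bearing carbon at substituted nitrogen path, -0.17 e, are about the same.

What of the products? For these, the reaction energy in electronic energy between the separate, relaxed molecules of the two sides at ωB97M-V/def2-TZVP//B3LYP-D3(BJ)/def2-SVP in the gas phase on the methyl-bearing carbon at terminal nitrogen path, -53.7 kcal/mol, is lower than that on the methyl-bearing carbon at substituted nitrogen path, -51.4 kcal/mol.

Does the picture depend on the level used for the energies? On the geometries' own level, the barrier in electronic energy above the separated molecules at B3LYP-D3(BJ)/def2-SVP in the gas phase on the methyl-bearing carbon at terminal nitrogen path, 10.0 kcal/mol, and that on the methyl-bearing carbon at substituted nitrogen path, 10.3 kcal/mol, are about the same.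

What can then be said of the fork as a whole? On the barriers, the methyl-bearing carbon at terminal nitrogen path and the methyl-bearing carbon at substituted nitrogen path lie too close to name a winner.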